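`CCC[C:6]#[N+:2][S-:9].c1cc([C:1]#[CH:5])ccn1`

Which bonds have to be made and which broken among C6, N2, S9, C1 and C5 in `CCC[C:6]#[N+:2][S-:9].c1cc([C:1]#[CH:5])ccn1>>CCC[c:6]1[n:2][s:9][cH:5][c:1]1-c1ccncc1`? As drawn, from left to right, this step is a 1,3-dipolar cycloaddition of a nitrile sulfide to an alkyne.

Which bonds are new, and which are gone? Two new bonds stand on the product side: C6-C1 forms, and S9-C5 forms. No pair of atoms bonded on the reactant side comes apart. C6-N2 and C1-C5, each a triple bond in its reactant, are bonds of the ring in the product.

What are the two reactants? `CCC[C:6]#[N+:2][S-:9]` is a nitrile sulfide with a propyl chain on C6. Its C6 is triply bonded to N2, which carries the formal positive charge, and N2 is singly bonded to S9, which carries the formal negative charge. `[CH:5]#[C:1]c1ccncc1` is a pyridine with an ethynyl group at the ring position opposite the ring nitrogen. C1 is the alkyne carbon attached to the pyridine ring, and C5 is the terminal alkyne carbon, which bears a hydrogen.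

What is the product? `CCC[c:6]1[n:2][s:9][cH:5][c:1]1-c1ccncc1` is an isothiazole, a five-membered ring of C6, N2, S9, C5 and C1 with no formal charges. The propyl-bearing C6 and the pyridine-bearing C1 are neighbours, and the hydrogen-bearing C5 is bonded to S9.

The two levels differ in how the energy is computed, not in the structures: the geometries are those of B3LYP-D3(BJ)/def2-SVP; a reaction energy is the difference between the separate, relaxed molecules of the two sides; all energies are electronic energies in the gas phase. This step's reaction energy is -78.0 kcal/mol at M06-2X/def2-TZVP and -84.9 kcal/mol at ωB97M-V/def2-TZVP; that is a shift of -6.9 kcal/mol. Within the class, over 396 counted steps, the median shift is -6.8 kcal/mol, with eight of ten between -7.8 kcal/mol and -5.9 kcal/mol; this step, one of those counted, lies inside that span. For a further step of this class, the reaction energy at ωB97M-V/def2-TZVP is estimated as the one at M06-2X/def2-TZVP less 6.8 kcal/mol, give or take 1.0 kcal/mol (how far that span reaches from its median); the margin is on the shift between the two levels alone, not on how accurate either level is. For this step the rule yields -78.0 kcal/mol less 6.8 kcal/mol, that is -84.8 kcal/mol, against -84.9 kcal/mol at ωB97M-V/def2-TZVP; the two values lie 0.1 kcal/mol apart, inside the margin.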